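A: The forecaster had the two drawn structures, `[H]/[N:7]=[CH:1]/[C:2]1(C)C(=C)[N:3]1[CH3:4]` and `C=NC(=C)/C(C)=C\N`, the bonds that change, and the level and medium that were asked for. It had no energy, no length and no bond order from any calculation.

B: What do the drawings alone say?

A: The reactant is a three-membered ring made of N3, C2 and a carbon that carries an exocyclic methylene group. N3 bears a methyl group, whose carbon is C4 and one of whose hydrogens is H4. C2 bears a methyl group and the imine carbon C1, which is doubly bonded to N7.

B: And the changes?

A: N7-H4 forms. C4-H4 breaks. C2-N3 breaks, and the small ring opens. In the drawings C4-N3 rises to a double bond, C2-C1 rises to a double bond, and N7-C1 drops to a single bond. The reacting atoms H4, C4, N3, C2, C1 and N7 make a ring of six atoms at the transition state.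

B: How did the forecaster get from there to a height?

A: The forecaster pictured a cyclic hydrogen shift in which no charges would need to develop. It reasoned that opening the small ring should release energy, and that the conjugated product should add to that release. The forecaster concluded that the barrier should lie under that of an ordinary open-chain case.

B: And the place of the saddle point?

A: The forecaster argued that a strongly energy-releasing step should have its transition state early. It expected H4 to sit closer to C4 than to N7, with the old bond to carbon stretched only somewhat and the new bond to nitrogen still long.

B: Then the geometry. Where is H4 at the saddle point?

A: The calculation gives lengths of 1.48 Å for N7-H4 and 1.25 Å for C4-H4 and 2.03 Å for C2-N3 at the transition state. For reference, it gives C4-H4 measuring 1.10 Å at the reactant end of the path and C2-N3 measuring 1.50 Å.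

B: Lengths are one gauge. What about bond orders?

A: A convention is needed here: the bond orders are of Wiberg's kind, in the IAO basis and the charges are IAO charges, at B3LYP-D3(BJ)/def2-SVP. On that footing N7-H4 stands at 34% of its change in bond order at the transition state, and C4-H4 stands at 36% of its change in bond order.

B: The ring bond?

A: By the calculation, C2-N3 stands at 54% of its change in bond order. Over the set, on average the three forming and breaking bonds stand at 42% of their change in bond order.

B: Does H4 pick up charge on its way across?

A: The calculation puts 0.14 e on H4 at the reactant end of the path and 0.18 e on H4 at the transition state.

B: Is there any stop along the way?

A: According to the calculation, the path has a single stage.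

B: Now the energies. On what footing?

A: Here energies are given in electronic energy at ωB97M-V/def2-TZVP//B3LYP-D3(BJ)/def2-SVP in the gas phase, unless something else is named, and a barrier is counted from the minimum at the reactant end of the path. The calculation gives a barrier of 28.4 kcal/mol in electronic energy above the minimum at the reactant end of the path at ωB97M-V/def2-TZVP//B3LYP-D3(BJ)/def2-SVP in the gas phase.

B: And the other end of the path?

A: The calculation gives a reaction energy of -23.1 kcal/mol in electronic energy between the minima at the two ends of the path at ωB97M-V/def2-TZVP//B3LYP-D3(BJ)/def2-SVP in the gas phase.

B: Then go through the guesses one at a time. The height?

A: On the barrier, the blind forecast of 31.0 kcal/mol for the barrier in electronic energy above the minimum at the reactant end of the path at ωB97M-V/def2-TZVP//B3LYP-D3(BJ)/def2-SVP in the gas phase came out 2.6 kcal/mol too high.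

B: The new bond to nitrogen?

A: For that distance, the blind forecast of 1.42 Å for N7-H4 at the transition state came out 0.06 Å too short, which counts as a hit.

B: The old bond to carbon?

A: There, the forecast of 1.30 Å for C4-H4 came out 0.05 Å too long, which counts as a hit.

B: And the place of the saddle point on the path?

A: On that item, the blind forecast that the transition state would be early does not hold: the saddle point is central.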